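`N#Cc1ccc(-c2cc[n:6][c:8]([N:1]=[N+:9]=[N-:4])c2)cc1`

Start with the pyridine ring. The azide group sits on C8, with N1 as the atom bonded to the ring, then N9, then N4 at the end of the chain. The ring nitrogen N6 stands right next to C8. The phenyl ring with the cyano group sits on a ring carbon that is bonded to neither C8 nor N6.

The step as drawn is `N#Cc1ccc(-c2cc[n:6][c:8]([N:1]=[N+:9]=[N-:4])c2)cc1>>N#Cc1ccc(-c2cc[n:6]3[c:8](c2)[n:1][n:9][n:4]3)cc1`.

The end of the azide chain reaches back to the ring nitrogen, and N6-N4 forms. The product carries a five-membered ring of four nitrogens and one carbon, fused to the six-membered ring. The step drawn here, read from left to right, is an azide-tetrazole ring closure.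

How high is the pass between the two ends? Does its height stay put when the kind of energy changes? And what happens when the method changes on the same geometries?

The level is ωB97M-V/def2-TZVP//B3LYP-D3(BJ)/def2-SVP in the gas phase and the energies are given in electronic energy, unless something else is named; a barrier is counted from the reactant at its lowest located minimum. The pass comes out with a barrier of 20.3 kcal/mol in electronic energy above the reactant at its lowest located minimum at ωB97M-V/def2-TZVP//B3LYP-D3(BJ)/def2-SVP in the gas phase.

Now take the kinds of energy one at a time, beginning with zero-point energy. The calculation has a barrier of 19.8 kcal/mol in electronic energy with zero-point energy above the reactant at its lowest located minimum at ωB97M-V/def2-TZVP//B3LYP-D3(BJ)/def2-SVP in the gas phase. As a shift, going from electronic energy to electronic energy with zero-point energy at B3LYP-D3(BJ)/def2-SVP in the gas phase moves the barrier, counted from the reactant at its lowest located minimum, by 0.5 kcal/mol, which counts as about the same.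

Enthalpy is the next kind. Here the pass stands at a barrier of 19.2 kcal/mol in enthalpy above the reactant at its lowest located minimum at ωB97M-V/def2-TZVP//B3LYP-D3(BJ)/def2-SVP in the gas phase. Put as a shift, going from electronic energy to enthalpy at B3LYP-D3(BJ)/def2-SVP in the gas phase lowers the barrier, counted from the reactant at its lowest located minimum, by 1.2 kcal/mol.

Free energy comes next, with the usual pressure standard. The pass now shows a barrier of 20.6 kcal/mol in free energy (harmonic, 1 atm) above the reactant at its lowest located minimum at ωB97M-V/def2-TZVP//B3LYP-D3(BJ)/def2-SVP in the gas phase. In shift form, going from electronic energy to free energy (harmonic, 1 atm) at B3LYP-D3(BJ)/def2-SVP in the gas phase moves the barrier, counted from the reactant at its lowest located minimum, by 0.3 kcal/mol, which counts as about the same.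

The treatment of low modes after Grimme places each vibration's entropy between that of a harmonic oscillator and that of a free rotor, the softer the vibration the closer to the rotor, while zero-point energy and enthalpy stay harmonic. That treatment gives a barrier of 20.4 kcal/mol in free energy (low modes after Grimme, 1 atm) above the reactant at its lowest located minimum at ωB97M-V/def2-TZVP//B3LYP-D3(BJ)/def2-SVP in the gas phase. As a shift, going from electronic energy to free energy (low modes after Grimme, 1 atm) at B3LYP-D3(BJ)/def2-SVP in the gas phase moves the barrier, counted from the reactant at its lowest located minimum, by 0.1 kcal/mol, which counts as about the same.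

The standard state is the last thing to change among the kinds of energy. The harmonic treatment gives a barrier of 20.6 kcal/mol in free energy (harmonic, 1 M) above the reactant at its lowest located minimum at ωB97M-V/def2-TZVP//B3LYP-D3(BJ)/def2-SVP in the gas phase. Its shift reads like this: going from electronic energy to free energy (harmonic, 1 M) at B3LYP-D3(BJ)/def2-SVP in the gas phase moves the barrier, counted from the reactant at its lowest located minimum, by 0.3 kcal/mol, which counts as about the same. The Grimme treatment gives a barrier of 20.4 kcal/mol in free energy (low modes after Grimme, 1 M) above the reactant at its lowest located minimum at ωB97M-V/def2-TZVP//B3LYP-D3(BJ)/def2-SVP in the gas phase. Here too, going from electronic energy to free energy (low modes after Grimme, 1 M) at B3LYP-D3(BJ)/def2-SVP in the gas phase moves the barrier, counted from the reactant at its lowest located minimum, by 0.1 kcal/mol, which counts as about the same.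

Next the method changes. With the saddle point and the minima on both sides kept as optimised at B3LYP-D3(BJ)/def2-SVP, the barrier in electronic energy above the reactant at its lowest located minimum in the gas phase comes to 20.9 kcal/mol at B3LYP-D3(BJ)/def2-SVP, 20.7 kcal/mol at B3LYP-D3(BJ)/def2-TZVP, 21.4 kcal/mol at M06-2X/6-31G(d), 20.2 kcal/mol at PBE0-D3(BJ)/def2-TZVP and 20.3 kcal/mol at ωB97M-V/def2-TZVP.

Method by method, in electronic energy in the gas phase, the change from B3LYP-D3(BJ)/def2-SVP to B3LYP-D3(BJ)/def2-TZVP//B3LYP-D3(BJ)/def2-SVP moves the barrier, counted from the reactant at its lowest located minimum, by 0.1 kcal/mol, which counts as about the same. Likewise, in electronic energy in the gas phase, the change from B3LYP-D3(BJ)/def2-SVP to M06-2X/6-31G(d)//B3LYP-D3(BJ)/def2-SVP moves the barrier, counted from the reactant at its lowest located minimum, by 0.6 kcal/mol, which counts as about the same. And in electronic energy in the gas phase, the change from B3LYP-D3(BJ)/def2-SVP to PBE0-D3(BJ)/def2-TZVP//B3LYP-D3(BJ)/def2-SVP moves the barrier, counted from the reactant at its lowest located minimum, by 0.6 kcal/mol, which counts as about the same.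

That leaves the question of where the step leads. The closure shows a reaction energy of 1.9 kcal/mol in electronic energy between the minima at the two ends of the path at B3LYP-D3(BJ)/def2-SVP in the gas phase. It also shows a reaction energy of -3.6 kcal/mol in electronic energy between the minima at the two ends of the path at ωB97M-V/def2-TZVP//B3LYP-D3(BJ)/def2-SVP in the gas phase.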